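Notes to self on the ring closure `Cl[C:3]([CH:8]=[CH2:10])=[CH2:6].C[N:7](C)/[CH:2]=[CH:4]/C=O>>C[N:7](C)[C@H:2]1[CH2:10][CH:8]=[C:3](Cl)[CH2:6][C@@H:4]1C=O`. The forecaster could see the two drawn molecules, the product, the list of bonds that change, the shape asked for (exo, s-cis) and which kind of barrier was wanted. It could not see any energy, any length or any bond order from the calculation.

What the drawings give anyone: partner A is `[CH2:10]=[CH:8][C:3](=[CH2:6])Cl`, which bears C3, C6, C8 and C10, and partner B is `C[N:7](C)/[CH:2]=[CH:4]/C=O`, which bears C2, C4 and N7. Partner A is a chain of four carbons with two double bonds and a chlorine on C3. Partner B has a dimethylamino group on C2 and an aldehyde group on C4, with a double bond between these two carbons. Two new bonds close the ring: C10-C2 forms and C6-C4 forms. Within partner A, C10-C8 drops to a single bond, C3-C6 drops to a single bond, and C8-C3 rises to a double bond. Within partner B, C2-C4 drops to a single bond. The product is a cyclohexene that keeps the chlorine on the remaining double bond, with the amino and aldehyde groups on neighbouring ring carbons.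

Now the reasoning of the forecast, kept short. The forecaster reasoned that the amino group pushes electron density into the double bond of partner B while the aldehyde pulls it out at the other end. It reasoned that this push would lift the empty orbital of the alkene, so that partner B should be a sluggish match for partner A. The forecaster thought the chlorine on C3 would do nothing much to help. The barrier was therefore expected to lie above that of a plain enal with a plain diene. On the lengths, the forecaster argued from polarity: C2 should be the electrophilic end of partner B and C4 the nucleophilic end. It expected C10 to bond to C2 first, so that C10-C2 would be the more developed bond and C6-C4 would trail at a clearly greater distance. The forecaster judged the bond making overall to be moderate, so that the transition state should be central.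

Then the calculation, one item at a time. The optimised saddle point has six of the seven labelled atoms in a ring, with N7 outside it, and it carries a single imaginary frequency of 492i cm-1. For the bond to the amino-bearing carbon, the structure has C10-C2 at 2.20 Å at the transition state. Regarding this distance, the forecast of 2.08 Å for C10-C2 is 0.12 Å shorter than the calculated value and counts as a hit. The other new bond comes out as C6-C4 at 2.14 Å. The forecast of 2.60 Å for C6-C4 is 0.46 Å longer than the calculated value. Side by side, C6-C4 at the transition state, 2.14 Å, is shorter than C10-C2, 2.20 Å. The forecast that C10-C2 would lead, with C6-C4 trailing at a clearly greater distance, does not hold. For my own reference, the ends of the path show C10-C2 at 1.55 Å at the product end of the path and C6-C4 at 1.54 Å.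

Next question: how high is the climb? A word on conventions before any energy: what follows is enthalpy at ωB97M-V/def2-TZVP on geometries from B3LYP-D3(BJ)/def2-SVP in the gas phase wherever nothing else is named, with each barrier counted from the separated molecules. The computed result is a barrier in enthalpy above the separated molecules at ωB97M-V/def2-TZVP//B3LYP-D3(BJ)/def2-SVP in the gas phase that comes to 24.2 kcal/mol. On the height, the blind forecast of 27.0 kcal/mol for the barrier in enthalpy above the separated molecules at ωB97M-V/def2-TZVP//B3LYP-D3(BJ)/def2-SVP in the gas phase lies 2.8 kcal/mol over the calculated value. The ring closure itself comes with a reaction energy of -30.4 kcal/mol in enthalpy between the separate, relaxed molecules of the two sides at ωB97M-V/def2-TZVP//B3LYP-D3(BJ)/def2-SVP in the gas phase.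

Last question: where along the way does the saddle point sit? Definitions: bond orders are Wiberg bond orders in the IAO basis and charges are IAO charges, at B3LYP-D3(BJ)/def2-SVP. For the new bonds, C10-C2 has covered 38% of the way to its product bond order at the transition state, and C6-C4 has covered 45% of the way to its product bond order. As a mean, the two forming bonds have made 42% of their change in bond order on average. The measure of evenness over all changing bonds is a synchronicity of 0.92 at the transition state. The bond outside the ring shows an N7-C2 bond order of 1.21 at the transition state. Charge moves between the partners too: partner B has given up 0.07 e of charge at the transition state. As to the path, along the path the bonds change in one stage, and along the path C6-C4 and C10-C2 change together. On the position of the saddle point, the blind forecast that the transition state would be central holds: the transition state is central.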